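Which groups sit on the reacting atoms? The reaction as drawn is `COC(=O)[CH:9]=[N+:8]=[N-:6].C[C:5]1=[CH:3]C1>>COC(=O)[C@H:9]1[N:8]=[N:6][C@H:3]2C[C@@:5]12C`. As drawn, from left to right, this step is a 1,3-dipolar cycloaddition of a diazo compound to an alkene.

What does the diazo compound bring? In `COC(=O)[CH:9]=[N+:8]=[N-:6]`, the carbon C9 bears one hydrogen and a methyl ester group, and it is joined by a double bond to N8. N8 carries the formal positive charge. It is doubly bonded to the terminal nitrogen N6, which carries the formal negative charge and has no other substituent.

What does the alkene bring? The alkene `C[C:5]1=[CH:3]C1` is a cyclopropene: its three-membered carbon ring holds the double bond C5-C3. C5 bears a methyl group, C3 bears one hydrogen, and the third ring atom is a methylene carbon bonded to both of them.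

Which atoms join, and which bonds change? C9 bonds to C5, the alkene carbon with the methyl group, and the new bond is C9-C5. N6 bonds to C3, the alkene carbon with the hydrogen, and the new bond is N6-C3. C9-N8 drops to a single bond, and C5-C3 drops to a single bond. N8-N6 is drawn as a double bond on both sides of the arrow. No drawn bond breaks.

What is new in the product `COC(=O)[C@H:9]1[N:8]=[N:6][C@H:3]2C[C@:5]21C`? It holds a five-membered ring of C9, N8, N6, C3 and C5, fused to the three-membered carbon ring through their shared atoms C3 and C5. The formal charges are gone. C9 now bears its hydrogen, the ester group, N8 and C5, and it is drawn as a stereocentre, as are C3 and C5.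

Gas phase, electronic energies, barriers from the separated molecules; the geometries come from B3LYP-D3(BJ)/def2-SVP. From B3LYP/def2-SVP to B3LYP-D3(BJ)/def2-SVP this step's barrier goes from 17.4 kcal/mol to 9.0 kcal/mol: by -8.4 kcal/mol. For that change the class's median is -8.4 kcal/mol over 633 steps computed alike; eight of ten lie between -10.2 kcal/mol and -6.8 kcal/mol; this step lies inside that span. For a next step of this class computed alike: add the class's median to the barrier at B3LYP/def2-SVP and allow for 1.8 kcal/mol: so near the sum came to the barrier at B3LYP-D3(BJ)/def2-SVP in eight of ten or more of these steps. For this step too the sum came within the allowance: 9.0 kcal/mol, 0.0 kcal/mol from its barrier at B3LYP-D3(BJ)/def2-SVP.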